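`COc1cccc[c:9]1[O:4][C:5](SC)=[S:7]`

The bonds to be made and broken, C9-S7 and C9-O4, are both read off the drawn step `COc1cccc[c:9]1[O:4][C:5](SC)=[S:7]>>COc1cccc[c:9]1[S:7][C:5](SC)=[O:4]`. The step drawn here, read from left to right, is a 1,3 shift of an aryl group from oxygen to sulfur in O-aryl thiono compounds. The reactant `COc1cccc[c:9]1[O:4][C:5](=[S:7])SC` is a dithiocarbonate ester built on a benzene ring: ring carbon C9 carries O4, O4 is singly bonded to the central carbon C5, and C5 is doubly bonded to S7. The third substituent on C5 is a methylthio group. One ring neighbour of C9 bears a methoxy group, and the other bears a hydrogen. In the reactant S7 is terminal, bonded to C5 alone. The product `COc1cccc[c:9]1[S:7][C:5](=[O:4])SC` is an isomer of the reactant, also a dithiocarbonate ester: C9 carries S7, S7 is singly bonded to C5, and C5 is doubly bonded to O4, which is now the terminal atom. C5 again has a methylthio group as its third substituent. C9 passes from O4 to S7: the C9-S7 bond is new on the product side, and the C9-O4 bond is gone. Between the two heteroatoms and C5, O4-C5 rises to a double bond and C5-S7 drops to a single bond. Both levels are run on one set of geometries, from B3LYP-D3(BJ)/def2-SVP; reaction energies are differences between the reactant and the product, each at its lowest located minimum; electronic energies in the gas phase are used throughout. From B3LYP-D3(BJ)/def2-SVP to ωB97M-V/def2-TZVP this step's reaction energy goes from -14.3 kcal/mol to -15.3 kcal/mol: the reaction energy shifts by -1.0 kcal/mol. Over 253 counted steps of this class, shifts run from -1.9 kcal/mol to -1.0 kcal/mol in eight cases of ten, with a median of -1.4 kcal/mol; this step, one of those counted, lies at the upper end of that span. On a further step of the class, the class's rule gives that step's reaction energy at ωB97M-V/def2-TZVP as the one at B3LYP-D3(BJ)/def2-SVP less 1.4 kcal/mol, give or take 0.5 kcal/mol (how far that span reaches from its median); it is the shift's spread that the margin measures: how near either level comes to the true value is another matter. On this step: -14.3 kcal/mol less 1.4 kcal/mol gives -15.7 kcal/mol; the calculation at ωB97M-V/def2-TZVP has -15.3 kcal/mol; the difference, 0.4 kcal/mol, is inside the margin; the rule aside, 1.0 kcal/mol separates the value at B3LYP-D3(BJ)/def2-SVP from the value at ωB97M-V/def2-TZVP.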